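The trifluoromethyl member: `O=[N+]([O-])[CH2:9][C@H:2](C(F)(F)F)[O:5][CH:8]=[O:7]>>[OH:7][CH:8]=[O:5].O=[N+]([O-])/[CH:9]=[CH:2]\C(F)(F)F`

The tert-butyl member: `CC(C)(C)[C@@H:2]([CH2:9][N+](=O)[O-])[O:5][CH:8]=[O:7]>>CC(C)(C)/[CH:2]=[CH:9]\[N+](=O)[O-].[O:5]=[CH:8][OH:7]`

Each of the two reactions drawn here, read from left to right, is an ester pyrolysis (syn elimination of an acid from a carboxylic or carbonic ester).

The two structures differ at a single place: the group on C2 is a trifluoromethyl group in the trifluoromethyl member and a tert-butyl group in the tert-butyl member. Everything else is drawn alike. Each molecule is a formate ester bearing a nitro group. C2 carries the ester oxygen O5 and is bonded to C9, a methylene carbon that holds the nitro group. O5 is joined to the formyl carbon C8, which is double-bonded to O7. H9 is one of the two hydrogens on C9.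

In both members one bond forms and two break: H9-O7 forms, while H9-C9 and C2-O5 break. The reacting atoms H9, C9, C2, O5, C8 and O7 form a ring of six atoms at the transition state. C9-C2 rises to a double bond, O5-C8 rises to a double bond, and C8-O7 drops to a single bond. The changed group stands on C2, an atom of that ring that loses its bond to O5. The group's own bond to C2 is drawn on both sides of each reaction. The products of each member are formic acid, with the former H9 now on O7, and an alkene with the nitro group on C9 and the changed group on C2.

A barrier means, for both members, the height above the reactant at its lowest located minimum; each structure is optimised at B3LYP-D3(BJ)/def2-SVP, and the harmonic frequencies are computed on it at the same level; gaps of 1.0 kcal/mol or less are left uncalled; all barriers here come from one level, B3LYP-D3(BJ)/def2-SVP, in the gas phase; for the free energies every molecule counts as an ideal gas at 1 atm and 298.15 K.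

For the trifluoromethyl member the barrier in electronic energy is 48.4 kcal/mol, for the tert-butyl member it is 44.5 kcal/mol; the tert-butyl member's is the lower by 3.9 kcal/mol.

The trifluoromethyl member comes to a barrier of 46.0 kcal/mol in free energy, the tert-butyl member to one of 40.4 kcal/mol; the gap is 5.6 kcal/mol, and the lower barrier is the tert-butyl member's.

Between electronic energy and free energy the two barriers move by -2.4 kcal/mol (the trifluoromethyl member) and -4.1 kcal/mol (the tert-butyl member); the gap between the two, counted as the tert-butyl member's barrier less the trifluoromethyl member's, changes from -3.9 kcal/mol to -5.6 kcal/mol, by 1.7 kcal/mol.

With 204 pairs of 220 reactions of this class counted, a barrier's move has a median size of 4.7 kcal/mol, a gap's move one of 0.5 kcal/mol, and eight of ten gaps move by no more than 1.2 kcal/mol; taken over the 146 pairs whose gap is called in electronic energy: the same order in free energy in 135, the other order in none, too close to call in 11; this pair is one of those counted.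

If a further pair of this class is in question, take the gap in electronic energy as the estimate of the gap in free energy, usually to within 1.2 kcal/mol; against a gap's 0.5 kcal/mol, a barrier's own median move is 4.7 kcal/mol: twice as much or more; how true the harmonic treatment is lies outside these numbers.

This pair's own move of the gap, 1.7 kcal/mol, lies beyond the 1.2 kcal/mol that covers eight cases of ten; the tert-butyl member has the lower barrier in electronic energy and in free energy alike: the order holds.

How often such an estimate holds was counted on some computed cases of the class; for further cases it may hold less often.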